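`C[C@@H:2](c1cccnc1)/[CH:7]=[CH:3]\[CH:6]=[CH2:1]`

Which groups surround the reacting atoms? C2 bears four: the hydrogen H2, a methyl group, a pyridyl ring and the chain carbon C7. From C7 a diene runs on. C7 is doubly bonded to C3, C3 is singly bonded to C6, and C6 is doubly bonded to the terminal methylene carbon C1. C2 and C6 stand cis across C7-C3. One reactant is `[CH2:1]=[CH:6]/[CH:3]=[CH:7]\[C@@H:2](C)c1cccnc1` and the other is `[CH2:1]=[CH:6]/[CH:3]=[CH:7]\[C@H:2](C)c1cccnc1`. The two drawings differ in the configuration at C2 and are mirror images, but either enantiomer can take either of the paths below.

What happens to these atoms? H2-C2 breaks and H2-C1 forms, and the hydrogen passes from one end of the five-carbon chain to the other. C2-C7 rises to a double bond, C7-C3 drops to a single bond, C3-C6 rises to a double bond, and C6-C1 drops to a single bond.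

Where do the paths part? The EZ-alkenes path is `C[C@@H:2](c1cccnc1)/[CH:7]=[CH:3]\[CH:6]=[CH2:1]>>C/[C:2](c1cccnc1)=[CH:7]\[CH:3]=[CH:6]/[CH3:1]`, and the ZZ-alkenes path is `C[C@H:2](c1cccnc1)/[CH:7]=[CH:3]\[CH:6]=[CH2:1]>>C/[C:2](c1cccnc1)=[CH:7]/[CH:3]=[CH:6]\[CH3:1]`. Both make and break the same bonds, and the fork lies in the arrangement of the product. In `[CH3:1]/[CH:6]=[CH:3]\[CH:7]=[C:2](/C)c1cccnc1` the pyridyl ring stands trans to C3 across C2-C7 and the methyl group stands cis. In `[CH3:1]/[CH:6]=[CH:3]\[CH:7]=[C:2](\C)c1cccnc1` these two groups change places. C7 and C1 stand cis across C3-C6 in both products.

What would the structures lead one to expect for the two barriers? The forecaster pictured a cyclic transition structure with two sites on C2 for the methyl group and the pyridyl ring. It reasoned that the mirror-image reactants would start level and that any gap would arise at the transition structure. The forecaster thought that one site would be roomy and would leave its group trans to C3. It mistakenly thought that the other site would press its group against the hydrogen on C3, which in such a cyclic structure points outward, away from C2. The pyridyl ring was expected to suffer more in that second site than the methyl group. On the ZZ-alkenes path the ring would be twisted out of conjugation with the developing double bond. The forecaster expected that the EZ-alkenes path would have the lower barrier.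

What follows is electronic energy at ωB97M-V/def2-TZVP on geometries from B3LYP-D3(BJ)/def2-SVP in the gas phase wherever nothing else is named, with each barrier counted from the reactant at its lowest located minimum. The blind forecast that the EZ-alkenes path would have the lower barrier does not hold: the barrier in electronic energy above the reactant at its lowest located minimum at ωB97M-V/def2-TZVP//B3LYP-D3(BJ)/def2-SVP in the gas phase on the ZZ-alkenes path, 37.7 kcal/mol, and that on the EZ-alkenes path, 37.1 kcal/mol, are about the same.

How far apart do the two barriers lie? The barrier in electronic energy above the reactant at its lowest located minimum at ωB97M-V/def2-TZVP//B3LYP-D3(BJ)/def2-SVP in the gas phase of the EZ-alkenes path and that of the ZZ-alkenes path lie 0.6 kcal/mol apart, which counts as about the same. The EZ-alkenes path and the ZZ-alkenes path lie too close to name a winner.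

Where does H2 stand at each transition state? Its distances to the two carbons answer that. H2-C1 at the EZ-alkenes transition state, 1.44 Å, and H2-C2, 1.43 Å, are about the same. H2-C1 at the ZZ-alkenes transition state, 1.45 Å, and H2-C2, 1.45 Å, are about the same.

How far has each bond to H2 come? Bond orders are Wiberg bond orders in the IAO basis, at B3LYP-D3(BJ)/def2-SVP. At the EZ-alkenes transition state, H2-C2 and H2-C1 are about equally far along. At the ZZ-alkenes transition state, H2-C2 and H2-C1 are about equally far along. Where on the path does the saddle point stand? The transition state is central in both paths. Setting the two saddle points side by side, the two paths are about the same in the H2-C1 distance, the H2-C2 distance, the share of its change in bond order that H2-C1 has made and the share of its change in bond order that H2-C2 has made, all at the transition state.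

What of the two products, with their different arrangements across C2-C7? The reaction energy in electronic energy between the separate, relaxed molecules of the two sides at ωB97M-V/def2-TZVP//B3LYP-D3(BJ)/def2-SVP in the gas phase on the ZZ-alkenes path, -5.1 kcal/mol, and that on the EZ-alkenes path, -4.9 kcal/mol, are about the same.

One comparison remains, from the method that supplied the geometries. The barrier in electronic energy above the reactant at its lowest located minimum at B3LYP-D3(BJ)/def2-SVP in the gas phase on the ZZ-alkenes path, 33.3 kcal/mol, and that on the EZ-alkenes path, 32.7 kcal/mol, are about the same.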